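`FC(F)[N+:10]#[C-:8].Cl[c:9]1[n:6][n:5][c:2](Cl)[n:1][n:4]1`

Two bonds have to be made, C8-C9 and C8-C2, and none has to be broken: `FC(F)[N+:10]#[C-:8].Cl[c:9]1[n:6][n:5][c:2](Cl)[n:1][n:4]1>>FC(F)[N:10]=[C:8]1[C@:9]2(Cl)[N:6]=[N:5][C@@:2]1(Cl)[N:1]=[N:4]2`. I read the left side now. C8 is the end carbon of the isocyanide, joined to N10, and N10 carries the difluoromethyl group. The other partner is a six-membered ring of C9, N6, N5, C2, N1 and N4, with one chlorine on C9 and one on C2. Two nitrogens lie between these carbons on each side of the ring: N6 and N5 on one, N4 and N1 on the other. I turn to the right side. C8 now bridges C9 and C2, and both of those carbons keep their chlorine. N4-N1 rises to a double bond. N5-N6 rises to a double bond. C9-N4, C9-N6, N1-C2 and C2-N5 each drop to a single bond. C8-N10 is drawn triple on the left and double on the right.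

The step drawn here, read from left to right, is a [4+1] cycloaddition of an isocyanide to a 1,2,4,5-tetrazine.

I settle the geometries next. The saddle point and the minima on both sides were optimised at B3LYP-D3(BJ)/def2-SVP. The other two levels are single points on those geometries. I have three questions. What barrier does each level give? What reaction energy does each level give? How far does each barrier stand from the one at the geometry's own level?

The setting, unless another is named: electronic energy, B3LYP-D3(BJ)/def2-SVP, the gas phase, with a barrier measured from the separated molecules. I start where the geometries were found. The step has a barrier of 13.5 kcal/mol in electronic energy above the separated molecules at B3LYP-D3(BJ)/def2-SVP in the gas phase. I keep those structures and change the level. Next comes a barrier of 13.4 kcal/mol in electronic energy above the separated molecules at M06-2X/6-31G(d)//B3LYP-D3(BJ)/def2-SVP in the gas phase. The third level brings a barrier of 16.1 kcal/mol in electronic energy above the separated molecules at ωB97X-D/6-311+G(d,p)//B3LYP-D3(BJ)/def2-SVP in the gas phase.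

Now I turn to the two ends of the path, with the bridged product on one side and the two starting molecules on the other. The step ends with a -8.2 kcal/mol reaction energy in electronic energy between the separate, relaxed molecules of the two sides at B3LYP-D3(BJ)/def2-SVP in the gas phase. I note a -10.8 kcal/mol reaction energy in electronic energy between the separate, relaxed molecules of the two sides at M06-2X/6-31G(d)//B3LYP-D3(BJ)/def2-SVP in the gas phase for the second level. For the third I note a -10.6 kcal/mol reaction energy in electronic energy between the separate, relaxed molecules of the two sides at ωB97X-D/6-311+G(d,p)//B3LYP-D3(BJ)/def2-SVP in the gas phase.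

Now I set the barriers against the geometry's own level, in the order I took them. With B3LYP-D3(BJ)/def2-SVP as the reference, M06-2X/6-31G(d)//B3LYP-D3(BJ)/def2-SVP moves the barrier, counted from the separated molecules, by no more than 0.1 kcal/mol, in electronic energy in the gas phase: the two values count as about the same. One level remains. With B3LYP-D3(BJ)/def2-SVP as the reference, ωB97X-D/6-311+G(d,p)//B3LYP-D3(BJ)/def2-SVP gives a barrier, counted from the separated molecules, that is 2.6 kcal/mol higher, in electronic energy in the gas phase.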